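`Cl/[CH:2]=[CH:4]/[CH:8]=[CH2:6].CC(C)C(=O)[CH:3]=[CH2:5]`

What happens to the barrier of this ring closure when the chloro group on C2 of the diene is replaced by a methyl group?

Start with the drawing, before any energy. The chloro member is `Cl/[CH:2]=[CH:4]/[CH:8]=[CH2:6].CC(C)C(=O)[CH:3]=[CH2:5]>>CC(C)C(=O)[C@@H:3]1[C@@H:2](Cl)[CH:4]=[CH:8][CH2:6][CH2:5]1`. Its diene is `Cl/[CH:2]=[CH:4]/[CH:8]=[CH2:6]`: the chlorine sits on C2, at one end of the chain C2, C4, C8, C6, and C6 at the other end is a bare methylene end. The other reactant is `CC(C)C(=O)[CH:3]=[CH2:5]`: the carbonyl group with its isopropyl group sits on C3, and C5 is again a methylene end. The methyl member has the diene `C/[CH:2]=[CH:4]/[CH:8]=[CH2:6]` and the same other reactant. Two bonds form, C6-C5 and C2-C3. C4-C2, C6-C8 and C5-C3 drop to single bonds, and C8-C4 rises to a double bond. The varied group therefore stands directly on a reacting atom, C2.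

The forecaster reasoned that the difference between the two groups would be essentially electronic. The forecaster argued that the methyl group would act as a plain donor, raising the highest occupied orbital of the diene and narrowing the frontier gap with the ketone. The forecaster thought that chlorine would donate through its lone pairs, while its inductive pull would offset that donation. It reasoned that the chloro diene would be the weaker nucleophile. The forecaster concluded that the methyl member would have the lower barrier, and it guessed a size for the gap.

The setting, unless another is named: electronic energy, ωB97M-V/def2-TZVP//B3LYP-D3(BJ)/def2-SVP, the gas phase, with a barrier measured from the separated molecules. Concerning the order of the two members in the calculation, the blind forecast that the methyl member would have the lower barrier does not hold: the barrier in electronic energy above the separated molecules at ωB97M-V/def2-TZVP//B3LYP-D3(BJ)/def2-SVP in the gas phase for the chloro member, 14.9 kcal/mol, is lower than that for the methyl member, 16.1 kcal/mol. The blind forecast of 1.5 kcal/mol for the gap by which the methyl member would lie below the other, both barriers taken in electronic energy above the separated molecules at ωB97M-V/def2-TZVP//B3LYP-D3(BJ)/def2-SVP in the gas phase, came out 2.7 kcal/mol too large. Computed as one difference, the barrier in electronic energy above the separated molecules at ωB97M-V/def2-TZVP//B3LYP-D3(BJ)/def2-SVP in the gas phase of the chloro member lies 1.2 kcal/mol below that of the methyl member.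

Now look inside each transition state. By bond order is meant the Wiberg bond order in the IAO basis, by charge the IAO charge, at B3LYP-D3(BJ)/def2-SVP. Each member's transition state has the reacting atoms in a ring of six atoms and is exo, with the ketone's carbonyl group s-cis to the C5-C3 double bond. The bond to ask about now is C2-C3, at the carbon that carries the varied group, and its partner bond is C6-C5. C6-C5 is further along than C2-C3 at the transition state of the chloro member, and C6-C5 is further along than C2-C3 at the transition state of the methyl member. The transition state is early in both members. Going through the progress of the bonds and the charges on the other reacting carbons, the two members are about the same in the share of its change in bond order that C6-C5 has made, the share of its change in bond order that C2-C3 has made, the charge on C6, the charge on C5 and the charge on C3, all at the transition state. At the carbon that carries the varied group, the charge on C2 at the transition state of the chloro member, -0.13 e, is more negative than that at the transition state of the methyl member, -0.08 e.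

Now for where the step ends: the reaction energy in electronic energy between the separate, relaxed molecules of the two sides at ωB97M-V/def2-TZVP//B3LYP-D3(BJ)/def2-SVP in the gas phase for the chloro member, -48.7 kcal/mol, is lower than that for the methyl member, -45.9 kcal/mol. A second pair of barriers can stand beside the first: the barrier in electronic energy above the separated molecules at B3LYP-D3(BJ)/def2-SVP in the gas phase for the methyl member, 8.8 kcal/mol, is higher than that for the chloro member, 6.7 kcal/mol.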